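The reaction as drawn is `[C-:6]#[O+:7].C[N:5](C)[C:8](=O)NN>>C[N:5](C)[C:6](=[O:7])[C:8](=O)NN`. N5 carries two methyl groups and is bonded to C8, a carbonyl carbon whose other neighbour is the nitrogen of a hydrazine unit. C6 is the carbon end of a diatomic molecule and bears a formal negative charge, while its oxygen O7 bears the formal positive one. In the product C6 stands between N5 and C8 as a second carbonyl carbon. Two new bonds, C6-C8 and N5-C6, have to form, and N5-C8 has to break. To fix the names, partner A is `[C-:6]#[O+:7]`, which bears C6 and O7, and partner B is `C[N:5](C)[C:8](=O)NN`, which bears N5 and C8.

From the structures alone, the forecaster reasoned that C6 would have to act toward C8 through its lone pair and accept N5 in the same event, since no catalyst is present. The forecaster argued that the nitrogen lone pair of N5 is shared with the carbonyl group at C8, and that the hydrazine nitrogen should compete for the same carbonyl group. It reasoned that both partners would therefore be reluctant, and it expected a barrier beyond what a thermal process would tolerate. The forecaster pictured C6 approaching C8 with its lone pair while N5 would be only partly released. The new carbon-carbon bond was thus expected to be further along in its change of bond order than the breaking bond to nitrogen, which should be stretched yet still short of broken.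

At the saddle point N5, C6 and C8 form a three-membered ring, with O7 outside it. The optimised structure has 1.57 Å for C6-C8 and 1.82 Å for N5-C6 and 1.61 Å for N5-C8 at the transition state. For reference, the path begins with an N5-C8 distance of 1.38 Å at the reactant end of the path and ends with a C6-C8 distance of 1.55 Å at the product end of the path. On the carbon-carbon contact, the blind forecast of 1.75 Å for C6-C8 at the transition state was 0.18 Å too long. The forecast of 1.60 Å for N5-C8 was 0.01 Å too short, which counts as a hit.

How far has each bond come? Here charges are IAO charges and bond orders are Wiberg bond orders in the IAO basis, at B3LYP-D3(BJ)/def2-SVP. By that count C6-C8 has made 87% of its change in bond order at the transition state, and N5-C8 has made 42% of its change in bond order. Regarding the sequence of these two, the blind forecast that C6-C8 would be further along than N5-C8 at the transition state holds: C6-C8 is further along than N5-C8 at the transition state. For the third bond of the ring, N5-C6 has made 40% of its change in bond order at the transition state.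

Which partner pays for reaching this geometry? For what comes next, energies are given in electronic energy at M06-2X/def2-TZVP//B3LYP-D3(BJ)/def2-SVP in the gas phase, unless something else is named, and a barrier is counted from the complex of the two partners. In the decomposition of the climb, the electronic distortion energy of partner A at B3LYP-D3(BJ)/def2-SVP in the gas phase, 1.2 kcal/mol, is smaller than that of partner B, 40.8 kcal/mol. The contact between the distorted partners contributes an electronic interaction energy of 16.2 kcal/mol between the two distorted partners at the transition state at B3LYP-D3(BJ)/def2-SVP in the gas phase.

The step ends with a reaction energy of -8.0 kcal/mol in electronic energy between the minima at the two ends of the path at M06-2X/def2-TZVP//B3LYP-D3(BJ)/def2-SVP in the gas phase. Its height comes out as a 68.3 kcal/mol barrier in electronic energy above the complex of the two partners at M06-2X/def2-TZVP//B3LYP-D3(BJ)/def2-SVP in the gas phase. Set against this value, the blind forecast of 50.0 kcal/mol for the barrier in electronic energy above the complex of the two partners at M06-2X/def2-TZVP//B3LYP-D3(BJ)/def2-SVP in the gas phase was 18.3 kcal/mol too low.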